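Bonds to make and break in `COC(=O)[C:7](C#N)=[N+:4]=[N-:8].COC[N:6]=[CH2:3]>>COC[N:6]1[N:8]=[N:4][C@@:7](C#N)(C(=O)OC)[CH2:3]1`: C7-C3 and N8-N6 form, two new bonds. C7-N4 drops to a single bond, and C3-N6 drops to a single bond. N4-N8 is drawn double on both sides.

Reading the left side: C7 carries the ester group and the cyano group, C7 is joined to N4, and N4 is joined to N8. C3 is the methylene end of the other molecule, and N6 carries the methoxymethyl group. On the right side, C3 is tied to C7 and N6 to N8, so a ring closes through C7, N4, N8, N6 and C3.

The step drawn here, read from left to right, is a 1,3-dipolar cycloaddition of a diazo compound to an imine.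

At the saddle point the reacting atoms form a ring of five atoms, and the carbonyl group on C7 is s-trans, its oxygen on the side of its bond to C7 away from the double bond C7-N4. The saddle point and the minima on both sides were optimised at B3LYP-D3(BJ)/def2-SVP. Every other level here is a single point on those geometries, five of them.

Things to pin down for this one saddle point: how far does the barrier shift on going to each single point? How high is the barrier at each of them? And where does the reaction energy lie at each level?

Energies are given in electronic energy at B3LYP-D3(BJ)/def2-SVP in the gas phase and a barrier is counted from the separated molecules, unless something else is named.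

I go through the single points one functional after another, one basis set after another. Starting there, set against B3LYP-D3(BJ)/def2-SVP, B3LYP/6-31G(d)//B3LYP-D3(BJ)/def2-SVP raises the barrier, counted from the separated molecules, by 7.9 kcal/mol; both barriers are in electronic energy in the gas phase. Next in line, set against B3LYP-D3(BJ)/def2-SVP, B3LYP-D3(BJ)/def2-TZVP//B3LYP-D3(BJ)/def2-SVP raises the barrier, counted from the separated molecules, by 4.8 kcal/mol; both barriers are in electronic energy in the gas phase. For the third single point, set against B3LYP-D3(BJ)/def2-SVP, M06-2X/6-31G(d)//B3LYP-D3(BJ)/def2-SVP raises the barrier, counted from the separated molecules, by 1.2 kcal/mol; both barriers are in electronic energy in the gas phase. For the fourth, set against B3LYP-D3(BJ)/def2-SVP, PBE0-D3(BJ)/def2-SVP//B3LYP-D3(BJ)/def2-SVP moves the barrier, counted from the separated molecules, by 0.6 kcal/mol: the two values count as about the same; both barriers are in electronic energy in the gas phase. And for the fifth, set against B3LYP-D3(BJ)/def2-SVP, PBE0-D3(BJ)/def2-TZVP//B3LYP-D3(BJ)/def2-SVP raises the barrier, counted from the separated molecules, by 3.2 kcal/mol; both barriers are in electronic energy in the gas phase.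

Now the barriers themselves, in the same order. In the calculation, with the saddle point and the minima on both sides kept as optimised at B3LYP-D3(BJ)/def2-SVP, the barrier in electronic energy above the separated molecules in the gas phase comes to 18.3 kcal/mol at B3LYP-D3(BJ)/def2-SVP, 26.2 kcal/mol at B3LYP/6-31G(d), 23.1 kcal/mol at B3LYP-D3(BJ)/def2-TZVP, 19.5 kcal/mol at M06-2X/6-31G(d), 17.7 kcal/mol at PBE0-D3(BJ)/def2-SVP and 21.5 kcal/mol at PBE0-D3(BJ)/def2-TZVP.

Then the other end of the path: where does the product `COCN1C[C@](C#N)(C(=O)OC)N=N1` lie relative to the two starting molecules? The computed value to start from is a -22.7 kcal/mol reaction energy at B3LYP-D3(BJ)/def2-SVP in the gas phase, in electronic energy, between the separate, relaxed molecules of the two sides. The first single point has a -16.1 kcal/mol reaction energy at B3LYP/6-31G(d)//B3LYP-D3(BJ)/def2-SVP in the gas phase, in electronic energy, between the separate, relaxed molecules of the two sides. The second has a -15.9 kcal/mol reaction energy at B3LYP-D3(BJ)/def2-TZVP//B3LYP-D3(BJ)/def2-SVP in the gas phase, in electronic energy, between the separate, relaxed molecules of the two sides. The third has a -27.2 kcal/mol reaction energy at M06-2X/6-31G(d)//B3LYP-D3(BJ)/def2-SVP in the gas phase, in electronic energy, between the separate, relaxed molecules of the two sides. The fourth has a -30.8 kcal/mol reaction energy at PBE0-D3(BJ)/def2-SVP//B3LYP-D3(BJ)/def2-SVP in the gas phase, in electronic energy, between the separate, relaxed molecules of the two sides. The fifth has a -25.7 kcal/mol reaction energy at PBE0-D3(BJ)/def2-TZVP//B3LYP-D3(BJ)/def2-SVP in the gas phase, in electronic energy, between the separate, relaxed molecules of the two sides.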